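How does this molecule come apart, which bonds change, and how high is the barrier of the step?

Let us read the groups on the reacting atoms off the drawing: `[H]/N=[C:2](\C)[O:8][CH2:9][NH2:7]>>[O:8]=[CH2:9].[H]/N=[C:2](\C)[NH2:7]`. A carbon-nitrogen bond forms, a carbon-nitrogen bond breaks, a carbon-oxygen bond breaks and a carbon-oxygen single bond becomes a double bond: this step and the other members of its class, steps that start from one molecule, taken from two public data sets and computed anew, share this pattern of bonds. Membership goes by the changing bonds and by which of them share an atom, not by what else the molecule bears; the largest member has 10 non-hydrogen atoms.

The reactant, `[H]/N=[C:2](\C)[O:8][CH2:9][NH2:7]`, is a single open chain. C2 bears a methyl group, a double bond to a nitrogen that carries one hydrogen, and a single bond to O8. O8 links C2 to C9, a methylene carbon. C9 bears N7, the nitrogen of an amino group. O8 and C9 stand between C2 and N7 in the chain.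

In the step, C2-N7 forms, while C2-O8 and C9-N7 both break. C9-O8 rises to a double bond. At the saddle point, C2, O8, C9 and N7 form a ring of four atoms.

Two molecules result. One is formaldehyde, `[CH2:9]=[O:8]`, where O8 now bears only C9, through the new double bond. The other is acetamidine, `[H]/N=[C:2](\C)[NH2:7]`, where the amino group N7 now sits on C2 through the new single bond.

B3LYP-D3(BJ)/def2-SVP, gas phase, for energies, geometries and harmonic frequencies alike; in this class one molecule passes through the saddle point, and both barriers count from the minimum at the reactant end of the path. To the electronic barrier is added the change in zero-point energy, the energy that a molecule's vibrations keep even at absolute zero. With zero-point energy the barrier of this step reads 46.5 kcal/mol, in electronic energy 48.1 kcal/mol: they differ by the correction, -1.6 kcal/mol. 123 of this class's steps give a median correction of -1.9 kcal/mol; their middle four fifths span -2.9 kcal/mol to -1.2 kcal/mol; the step told here lies inside that range. For a further step of the class: its electronic barrier less 1.9 kcal/mol, margin 1.0 kcal/mol: enough in at least four of five counted steps. Here: 48.1 kcal/mol less 1.9 kcal/mol leaves 46.2 kcal/mol, against 46.5 kcal/mol computed: 0.3 kcal/mol apart, inside the margin.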